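Before any numbers, I look at what sits where. The diene `[CH2:5]=[CH:3][C:4](=[CH2:9])C(F)(F)F` carries a trifluoromethyl group on C4, an inner carbon of the diene, and its two ends, C5 and C9, are plain methylene carbons. The quinone `O=C1C=CC(=O)[C:8](Cl)=[CH:2]1` carries a chlorine on C8, its neighbour C2 carries a hydrogen, and each of these two ring carbons stands next to a carbonyl group. So the double bond that reacts is the chlorinated one, and the other ring double bond survives into the drawn product.

The drawings ask for two new bonds: C5-C2 forms and C9-C8 forms. C3-C4 rises to a double bond. C5-C3 drops to a single bond, C4-C9 drops to a single bond and C2-C8 drops to a single bond. The calculation locates the saddle point of this step at B3LYP-D3(BJ)/def2-SVP. It is endo, and the reacting atoms there form a ring of six atoms. The minima on both sides were optimised at that level too.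

How high is that saddle point above the two molecules, and what does each other level do to the figure? Unless something else is named, an energy here is an electronic energy at B3LYP-D3(BJ)/def2-SVP in the gas phase, and a barrier is counted from the separated molecules.

Each other level here is a single point on those same structures, and I take them one name at a time. For the first of them, set against B3LYP-D3(BJ)/def2-SVP, PBE0-D3(BJ)/def2-TZVP//B3LYP-D3(BJ)/def2-SVP raises the barrier, counted from the separated molecules, by 2.1 kcal/mol, both in electronic energy in the gas phase. For the second, set against B3LYP-D3(BJ)/def2-SVP, ωB97X-D/6-311+G(d,p)//B3LYP-D3(BJ)/def2-SVP raises the barrier, counted from the separated molecules, by 6.3 kcal/mol, both in electronic energy in the gas phase.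

Now the barriers themselves, level by level in the same order. On the geometries optimised at B3LYP-D3(BJ)/def2-SVP, the saddle point's and those of the minima on both sides, the barrier in electronic energy above the separated molecules in the gas phase comes to 6.2 kcal/mol at B3LYP-D3(BJ)/def2-SVP, 8.3 kcal/mol at PBE0-D3(BJ)/def2-TZVP and 12.5 kcal/mol at ωB97X-D/6-311+G(d,p).

What remains is the balance between the two sides, diene and quinone against the ring-fused adduct. The calculation opens with a -47.1 kcal/mol reaction energy in electronic energy between the separate, relaxed molecules of the two sides at B3LYP-D3(BJ)/def2-SVP in the gas phase. Next comes a -48.8 kcal/mol reaction energy in electronic energy between the separate, relaxed molecules of the two sides at PBE0-D3(BJ)/def2-TZVP//B3LYP-D3(BJ)/def2-SVP in the gas phase. The third figure is a -49.6 kcal/mol reaction energy in electronic energy between the separate, relaxed molecules of the two sides at ωB97X-D/6-311+G(d,p)//B3LYP-D3(BJ)/def2-SVP in the gas phase.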